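The forecaster thought of a dipole meeting a triple bond. Its two ends would add across that bond and close a five-membered ring.

As drawn, from left to right, this step is a 1,3-dipolar cycloaddition of a diazo compound to an alkyne.

I fix the players before I go on. Partner A is `COC(=O)[C:5](=[N+:1]=[N-:8])C(C)=O`, which bears N1, C5 and N8, and partner B is `[CH:6]#[C:2]C(F)(F)F`, which bears C2 and C6. I read the drawings atom by atom. C5 carries the ester group and the acetyl group. C2 carries the trifluoromethyl group. C6 carries a hydrogen. Two bonds must form: C5-C6 and N8-C2. C5-N1 drops to a single bond. N1 and N8 stay joined in the ring. C2 and C6 stay joined as well, and their triple bond drops to a double bond. That much is plain from the structures.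

Now the forecast, followed to its end before I touch a number. The forecaster reasoned that the ester and acetyl groups on C5 would delocalize the carbanion-like character of the diazo carbon. It reasoned that this would make the dipole less nucleophilic. It argued that the trifluoromethyl group on C2 would drain electron density from the triple bond. The alkyne should then be a poor electron donor too. The forecaster judged that neither orbital pairing would be strongly favourable. The barrier should be raised by all this.

Next, the two forming bonds. The forecaster assumed that the diazo carbon would remain the more nucleophilic end of the dipole. It reasoned that C6 would be the more electrophilic site since attack there would place developing negative charge next to the trifluoromethyl group. C5-C6 should therefore be the shorter contact at the transition state. N8-C2 should be the longer one.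

One question remains, the place of the transition state on the path. The forecaster judged that the transition state would be central.

I leave the forecast there and open the calculation. I begin with the saddle point itself. The calculation locates it with a single imaginary frequency of 446i cm-1. Along the path the bonds change in one stage.

Now I want the height of the climb. To keep the energies straight, energies are given in electronic energy with zero-point energy at ωB97M-V/def2-TZVP//B3LYP-D3(BJ)/def2-SVP in the gas phase, unless something else is named, and a barrier is counted from the separated molecules. On the way I note a 17.5 kcal/mol barrier in electronic energy above the separated molecules at B3LYP-D3(BJ)/def2-SVP in the gas phase. The barrier I carry forward is a 22.4 kcal/mol barrier in electronic energy with zero-point energy above the separated molecules at ωB97M-V/def2-TZVP//B3LYP-D3(BJ)/def2-SVP in the gas phase. The blind forecast of 23.0 kcal/mol for the barrier in electronic energy with zero-point energy above the separated molecules at ωB97M-V/def2-TZVP//B3LYP-D3(BJ)/def2-SVP in the gas phase was 0.6 kcal/mol too high, which counts as a hit.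

I split the saddle point into its two partners and look at each. Partner A needs 26.9 kcal/mol of electronic energy to distort partner A into its transition-state shape at B3LYP-D3(BJ)/def2-SVP in the gas phase. Partner B needs 9.7 kcal/mol of electronic energy to distort partner B into its transition-state shape at B3LYP-D3(BJ)/def2-SVP in the gas phase. Once distorted, the pair has an electronic interaction energy of -19.0 kcal/mol between the two distorted partners at the transition state at B3LYP-D3(BJ)/def2-SVP in the gas phase. The step as a whole has a reaction energy in electronic energy with zero-point energy between the separate, relaxed molecules of the two sides at ωB97M-V/def2-TZVP//B3LYP-D3(BJ)/def2-SVP in the gas phase that comes to -39.4 kcal/mol.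

Now the geometry, one forming bond at a time. The optimised structure has a C5-C6 distance of 2.17 Å at the transition state. The forecast of 2.20 Å for C5-C6 was 0.03 Å too long, which counts as a hit. I move to the nitrogen end of the dipole. There I read an N8-C2 distance of 2.23 Å. The forecast of 2.50 Å for N8-C2 was 0.27 Å too long. For scale, the path ends with a C5-C6 distance of 1.49 Å at the product end of the path and an N8-C2 distance of 1.42 Å.

Distances alone leave me short of a position, so I turn to the bonds themselves. The bond orders are of Wiberg's kind, in the IAO basis and the charges are IAO charges, at B3LYP-D3(BJ)/def2-SVP. The bond order of C5-C6 at the transition state, 0.33, and that of N8-C2, 0.28, are about the same. The remaining three changing bonds show a C5-N1 bond order of 1.21 at the transition state, a C6-C2 bond order of 2.50 and an N1-N8 bond order of 2.33. How far have the forming bonds come? The two forming bonds have made 29% of their change in bond order on average. The same structure has a synchronicity of 0.89 at the transition state. As to where the saddle point sits, the blind forecast that the transition state would be central does not hold: the transition state is early.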